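Before any numbers, I read the drawing: `C=C/[CH:5]=[N+:3](/C)[O-:7].C[N:1]=[CH2:9]>>C=C[C@@H:5]1[N:3](C)[O:7][N:1](C)[CH2:9]1`. The dipole, `C=C/[CH:5]=[N+:3](/C)[O-:7]`, has a vinyl group and one hydrogen on C5, a methyl group on the middle atom N3, and O7 at its other end with nothing further attached. The partner imine, `C[N:1]=[CH2:9]`, has a methyl group on N1, while C9 is a plain methylene end.

Two ends meet two ends, and a five-membered ring closes in either pairing. One pairing joins C5 to C9 and O7 to N1, and the drawn product is `C=C[C@H:5]1[CH2:9][N:1](C)[O:7][N:3]1C`. That ring holds a new carbon-carbon link, and O7 sits between two nitrogens, N3 and N1. The other pairing joins C5 to N1 and O7 to C9, and the drawn product is `C=C[C@@H:5]1[N:1](C)[CH2:9][O:7][N:3]1C`. Here C5 sits between N3 and N1, and O7 sits between N3 and C9. Two new bonds form in each pairing, and in each C5-N3 and C9-N1 drop to a single bond. The vinyl group and both methyl groups come through untouched.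

Each pairing also has an endo and an exo form. In the endo form the methyl group on N1 points to the side of N3, and in the exo form it points away from N3. Four paths result: endo carbon to dipole carbon, exo carbon to dipole carbon, endo carbon to dipole oxygen and exo carbon to dipole oxygen. In these names, carbon to dipole carbon means that C9 goes onto C5, and carbon to dipole oxygen means that C9 goes onto O7.

For the exo carbon to dipole carbon path and for the endo carbon to dipole carbon path alike: this way round is one of two ways in which these two partners could add; calculation alone does not settle which way such partners take in an experiment.

Three questions are open for anyone planning around this ring. Which pairing of ends comes with the lower barrier? Within a pairing, does endo or exo come with the lower barrier? And at each transition state, how long are the two new bonds, and has one of them come further than the other?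

By bond order is meant the Wiberg bond order in the IAO basis, by charge the IAO charge, at B3LYP-D3(BJ)/def2-SVP.

Now the saddle points, one pairing at a time. With C9 going onto C5, the endo form has 1.88 Å for C5-C9 and 2.12 Å for O7-N1 at the transition state of the endo carbon to dipole carbon path. At the transition state of the endo carbon to dipole carbon path, C5-C9 is further along than O7-N1. The exo form shows 1.89 Å for C5-C9 and 2.10 Å for O7-N1 at the transition state of the exo carbon to dipole carbon path, and at the transition state of the exo carbon to dipole carbon path, C5-C9 is further along than O7-N1.

With C9 going onto O7, the optimised endo structure has 1.93 Å for C5-N1 and 2.06 Å for O7-C9 at the transition state of the endo carbon to dipole oxygen path. Its exo counterpart has 2.12 Å for C5-N1 and 1.85 Å for O7-C9 at the transition state of the exo carbon to dipole oxygen path.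

Where along the way do these saddle points stand? The transition state is central in all four paths.

Next, the heights. The level is ωB97M-V/def2-TZVP//B3LYP-D3(BJ)/def2-SVP in the gas phase and the energies are given in electronic energy, unless something else is named; a barrier is counted from the separated molecules. All four paths start from the same two molecules, and the comparison runs over that one zero. In rising order of the barrier in electronic energy above the separated molecules at ωB97M-V/def2-TZVP//B3LYP-D3(BJ)/def2-SVP in the gas phase: the endo carbon to dipole oxygen path, 14.0 kcal/mol; the exo carbon to dipole oxygen path, 17.1 kcal/mol; the exo carbon to dipole carbon path, 24.7 kcal/mol; the endo carbon to dipole carbon path, 28.6 kcal/mol. Across the four, the calculation gives a range of 14.6 kcal/mol between the lowest and the highest value of the barrier in electronic energy above the separated molecules at ωB97M-V/def2-TZVP//B3LYP-D3(BJ)/def2-SVP in the gas phase in the series.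

For the two paths that join C9 to O7, the barrier in electronic energy above the separated molecules at ωB97M-V/def2-TZVP//B3LYP-D3(BJ)/def2-SVP in the gas phase of the endo carbon to dipole oxygen path lies 3.1 kcal/mol below that of the exo carbon to dipole oxygen path. The endo carbon to dipole oxygen path is favoured over the exo carbon to dipole oxygen path, of the paths computed. Setting the two endo paths side by side, the barrier in electronic energy above the separated molecules at ωB97M-V/def2-TZVP//B3LYP-D3(BJ)/def2-SVP in the gas phase of the endo carbon to dipole carbon path lies 14.6 kcal/mol above that of the endo carbon to dipole oxygen path.

Now the two ends of the dipole at the transition states. In rising order of the charge on C5 at the transition state: the endo carbon to dipole carbon path, -0.03 e, and the exo carbon to dipole carbon path, -0.03 e, about the same; the exo carbon to dipole oxygen path, 0.03 e, and the endo carbon to dipole oxygen path, 0.04 e, about the same. Does the charge on C5 go along with the barrier here?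

Among the four paths, in every pair that differs in both, the lower barrier in electronic energy above the separated molecules at ωB97M-V/def2-TZVP//B3LYP-D3(BJ)/def2-SVP in the gas phase goes with the more positive charge on C5 at the transition state; in two further pairs the barrier differs though that charge does not.

In rising order of the charge on O7 at the transition state: the endo carbon to dipole oxygen path, -0.47 e; the exo carbon to dipole oxygen path, -0.40 e; the endo carbon to dipole carbon path, -0.37 e, and the exo carbon to dipole carbon path, -0.36 e, about the same. Does the charge on O7 go along with the barrier here?

Among the four paths, in every pair that differs in both, the lower barrier in electronic energy above the separated molecules at ωB97M-V/def2-TZVP//B3LYP-D3(BJ)/def2-SVP in the gas phase goes with the more negative charge on O7 at the transition state; in one further pair the barrier differs though that charge does not.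

Turning to the product side of each path, in rising order of the reaction energy in electronic energy between the separate, relaxed molecules of the two sides at ωB97M-V/def2-TZVP//B3LYP-D3(BJ)/def2-SVP in the gas phase: the endo carbon to dipole oxygen path, -21.7 kcal/mol, and the exo carbon to dipole oxygen path, -21.7 kcal/mol, about the same; the exo carbon to dipole carbon path, 2.1 kcal/mol, and the endo carbon to dipole carbon path, 2.2 kcal/mol, about the same. Does the reaction energy go along with the barrier here?

Among the four paths, in every pair that differs in both, the lower barrier in electronic energy above the separated molecules at ωB97M-V/def2-TZVP//B3LYP-D3(BJ)/def2-SVP in the gas phase goes with the lower reaction energy between the separate, relaxed molecules of the two sides; in two further pairs the barrier differs though the reaction energy does not.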